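Start with what the drawing shows. The reactant `CCC(=O)c1cc[c:8](-[c:7]2[n:1][o:9][c:3](=O)[o:4]2)s1` is a thiophene with a propanoyl group on one carbon next to sulfur and a five-membered ring on the other such carbon, C8. That ring joins C8 through C7, and its atoms run C7, N1, O9, C3, O4, with a carbonyl oxygen outside the ring on C3. C7 thus carries the thiophene carbon and two ring neighbours, N1 and O4.

What does the step do as drawn? The whole reaction is `CCC(=O)c1cc[c:8](-[c:7]2[n:1][o:9][c:3](=O)[o:4]2)s1>>CCC(=O)c1cc[c:8]([N:1]=[C:7]=[O:4])s1.O=[C:3]=[O:9]`.

As drawn, from left to right, this step is a loss of carbon dioxide from a dioxazolone to an isocyanate (the Lossen type).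

Which bonds change in the drawing? C8-N1 forms, while C8-C7, N1-O9 and C3-O4 break. C7-O4 rises to a double bond, and O9-C3 rises to a double bond. C3 leaves with O9 and its carbonyl oxygen as carbon dioxide.

Where was the saddle point of this change located? The saddle point and the minima on both sides were optimised at B3LYP-D3(BJ)/def2-SVP. The levels B3LYP-D3(BJ)/def2-TZVP and ωB97M-V/def2-TZVP are single points on those geometries. What does each of these two levels do to the barrier, how high is the barrier at each level, and what reaction energy belongs to each?

One convention comes first: unless something else is named, an energy here is an electronic energy at B3LYP-D3(BJ)/def2-SVP in the gas phase and a barrier is counted from the reactant at its lowest located minimum. Now the shifts. Start with B3LYP-D3(BJ)/def2-TZVP, the same functional in another basis set. With B3LYP-D3(BJ)/def2-SVP as the reference, B3LYP-D3(BJ)/def2-TZVP//B3LYP-D3(BJ)/def2-SVP gives a barrier, counted from the reactant at its lowest located minimum, that is 3.7 kcal/mol lower, in electronic energy in the gas phase. Then comes ωB97M-V/def2-TZVP, another functional in that same basis set. With B3LYP-D3(BJ)/def2-SVP as the reference, ωB97M-V/def2-TZVP//B3LYP-D3(BJ)/def2-SVP gives a barrier, counted from the reactant at its lowest located minimum, that is 3.4 kcal/mol higher, in electronic energy in the gas phase.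

How high, then, does the saddle point stand at each level? On the geometries optimised at B3LYP-D3(BJ)/def2-SVP, the saddle point's and those of the minima on both sides, the barrier in electronic energy above the reactant at its lowest located minimum in the gas phase comes to 41.5 kcal/mol at B3LYP-D3(BJ)/def2-SVP, 37.8 kcal/mol at B3LYP-D3(BJ)/def2-TZVP and 44.9 kcal/mol at ωB97M-V/def2-TZVP.

The two sides of the step remain, the thiophene reactant and the pair of isocyanate and carbon dioxide. The calculation arrives at a -40.7 kcal/mol reaction energy between the separate, relaxed molecules of the two sides, in electronic energy at B3LYP-D3(BJ)/def2-SVP in the gas phase. Next comes a -43.9 kcal/mol reaction energy between the separate, relaxed molecules of the two sides, in electronic energy at B3LYP-D3(BJ)/def2-TZVP//B3LYP-D3(BJ)/def2-SVP in the gas phase. The third figure is a -36.9 kcal/mol reaction energy between the separate, relaxed molecules of the two sides, in electronic energy at ωB97M-V/def2-TZVP//B3LYP-D3(BJ)/def2-SVP in the gas phase.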